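In `FC(F)[C@@H:7]1[CH:2]=[CH:4][CH2:3][CH:8]=[CH:5]1>>FC(F)[c:7]1[cH:2][cH:4][cH:3][cH:8][cH:5]1.[H][H]`, the bond to be made is H7-H3, and the bonds to be broken are H7-C7 and C3-H3. The step drawn here, read from left to right, is a loss of dihydrogen from a cyclohexa-1,4-diene to an arene.

The reactant, `FC(F)[CH:7]1[CH:2]=[CH:4][CH2:3][CH:8]=[CH:5]1`, is a six-membered carbon ring with two double bonds, C2-C4 and C8-C5. The two remaining ring atoms, C7 and C3, each carry four single bonds. C7 is joined to C2 and C5 in the ring, and it bears H7 and a difluoromethyl group, whose carbon holds two fluorine atoms and one hydrogen atom. C3 is joined to C4 and C8 in the ring; it is a methylene carbon, bearing H3 and a second hydrogen atom. The path around the ring from C7 to C3 passes through two carbon atoms on either side: C2 and C4 on one, C5 and C8 on the other. H7 and H3 therefore stand on ring atoms that share no neighbour. Each of the four doubly bonded carbons bears one hydrogen atom, and these four hydrogen atoms keep their bonds in the step as drawn. The difluoromethyl group also has the same bonds on both sides of the arrow.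

The two hydrogen atoms H7 and H3 leave as `[H][H]`, a molecule whose one bond is H7-H3. In the ring, C7-C2, C7-C5, C4-C3 and C3-C8 gain double-bond character, while C2-C4 and C8-C5, the drawn double bonds of the reactant, lose double-bond character. What is new in `FC(F)[c:7]1[cH:2][cH:4][cH:3][cH:8][cH:5]1` is its benzene ring: C7 now bears the difluoromethyl group as its one substituent and no hydrogen atom, and C3 bears one hydrogen atom.

Both barriers count from the reactant at its lowest located minimum, at B3LYP-D3(BJ)/def2-SVP, with geometries and harmonic frequencies of that level, as an ideal gas at 298.15 K and 1 atm; in this class one molecule passes through the saddle point. The Gibbs free energy of activation is the electronic barrier plus the changes in zero-point energy and thermal enthalpy, plus the entropy term, which is minus the temperature times the change in entropy. In electronic energy 47.9 kcal/mol, in free energy 43.4 kcal/mol: this reaction's correction comes to -4.5 kcal/mol. 74 reactions of the class are counted: their median correction is -4.0 kcal/mol, and four of five run from -4.3 kcal/mol to -3.5 kcal/mol; here it lies under that range. A margin of 0.5 kcal/mol around the electronic barrier less 4.0 kcal/mol took in at least four in five of these reactions: keep it for a further reaction. Here: 43.9 kcal/mol with the median correction, 43.4 kcal/mol by the calculation: 0.5 kcal/mol apart, inside the margin; the margin is the longer of that range's two sides from the median, so a reaction beyond the end nearer the median can still lie inside it.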